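Start with the drawing: `CCOC(=O)[C:2]1=[CH:6][CH2:5][S:4](=O)(=O)[CH2:10][CH:1]=[C:3]1C>>CCOC(=O)/[C:2]([CH:6]=[CH2:5])=[C:3](\C)[CH:1]=[CH2:10].O=[S:4]=O`. The drawn ring has seven members. S4 carries two oxygen atoms and stands between C5 and C10, both methylene carbons. C5 is joined to C6, which is double-bonded to C2, and C2 bears the ester group. C10 is joined to C1, which is double-bonded to C3, and C3 bears a methyl group.

What has to change? C5-S4 and C10-S4 break. C5-C6, C1-C10 and C2-C3 each rise to a double bond; C6-C2 and C3-C1 each drop to a single bond. The step drawn here, read from left to right, is a cheletropic loss of sulfur dioxide from a 2,7-dihydrothiepine 1,1-dioxide to a hexa-1,3,5-triene whose middle double bond is cis along the chain. In the triene that forms, the chain runs cis through the middle double bond, so the two other groups on that bond, one of them a methyl group, stand cis to each other; whether the bond is labelled E or Z depends only on the priority ranks of its groups.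

The drawing leaves several things open. How far apart are the carbons and the sulfur at the saddle point? The path opens with a C5-S4 distance of 1.85 Å at the reactant end of the path and a C10-S4 distance of 1.85 Å. Next comes C5-S4 at 2.30 Å and C10-S4 at 2.51 Å at the transition state.

Distances alone leave open how much bonding remains, and a second measure is needed. For that measure, bond orders are Wiberg bond orders in the IAO basis and charges are IAO charges, at B3LYP-D3(BJ)/def2-SVP. The bond order of C10-S4 at the transition state, 0.20, is smaller than that of C5-S4, 0.30. How far has each bond travelled? C5-S4 stands at 60% of its change in bond order at the transition state, and C10-S4 stands at 74% of its change in bond order. The two breaking bonds have made 67% of their change in bond order on average, with a synchronicity of 0.90 at the transition state.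

And the carbon chain, does it keep pace? There the calculation has C5-C6 with a bond order of 1.49 at the transition state, C1-C10 with a bond order of 1.59 and C2-C3 with a bond order of 1.40. Beside them stand C6-C2 with a bond order of 1.30 and C3-C1 with a bond order of 1.29.

Does the sulfur keep its charge on the way up? The calculation sets S4 with a charge of 1.91 e at the reactant end of the path beside S4 with a charge of 1.46 e at the transition state.

Where between reactant and product does the saddle point lie, and does anything intervene? The transition state is late, and the path runs in one stage.

Only now comes the height, and a sceptic asks how much it depends on the method. For the energies, read every energy as electronic energy with zero-point energy at ωB97M-V/def2-TZVP on geometries from B3LYP-D3(BJ)/def2-SVP in the gas phase unless the sentence names something else, and every barrier as measured from the reactant at its lowest located minimum. On the geometries optimised at B3LYP-D3(BJ)/def2-SVP, the saddle point's and those of the minima on both sides, the barrier in electronic energy with zero-point energy above the reactant at its lowest located minimum in the gas phase comes to 19.8 kcal/mol at B3LYP-D3(BJ)/def2-SVP, 25.1 kcal/mol at B3LYP-D3(BJ)/def2-TZVP, 34.1 kcal/mol at PBE0-D3(BJ)/def2-TZVP, 30.5 kcal/mol at ωB97X-D/def2-SVP and 36.9 kcal/mol at ωB97M-V/def2-TZVP.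

Does a polar continuum alter the picture? Going from the gas phase to the SMD (solvation model based on density) continuum model of acetonitrile at B3LYP-D3(BJ)/def2-SVP, in electronic energy, raises the barrier, counted from the reactant at its lowest located minimum, by 1.4 kcal/mol.

Where does the step end? It ends with a reaction energy in electronic energy with zero-point energy between the separate, relaxed molecules of the two sides at ωB97M-V/def2-TZVP//B3LYP-D3(BJ)/def2-SVP in the gas phase that comes to 21.6 kcal/mol.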